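How much of the one new bond is already there at the saddle point of the step in front of you? Start with the drawing: `COC(=O)c1ccc(/[N:2]=[C:6](\C)[N-:7][N+:5]#[C:1]C)cc1>>COC(=O)c1ccc(-[n:2]2[c:1](C)[n:5][n:7][c:6]2C)cc1`. The step drawn here, read from left to right, is a ring closure of an N-imidoyl nitrile imine to a 4H-1,2,4-triazole.

Read the left side along the chain. C1 carries a methyl group and a triple bond to N5, which bears a formal plus charge. N5 is joined to N7, which bears a formal minus charge. N7 is joined to C6, which carries the second methyl group and a double bond to N2. N2 carries the benzene ring, and the ester group stands para to it on that ring. The two ends of the chain are C1 and N2, so what is the new connection? C1-N2 forms, and the product has a five-membered ring of three nitrogens and two carbons.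

What has to happen to the bonds in between? Take one Kekulé drawing of the product: C1-N5 goes from triple to double, C6-N2 drops to a single bond and N7-C6 rises to a double bond. Every atom keeps its old neighbours.

So you have two questions for the saddle point. How wide is the gap between the chain ends, and how far have these four bonds moved? Before the answers, a note on terms: the bond orders are of Wiberg's kind, in the IAO basis and the charges are IAO charges, at B3LYP-D3(BJ)/def2-SVP. The optimised structure has a C1-N2 distance of 2.46 Å at the transition state. It also has C1-N2 with a bond order of 0.17, and C1-N2 has covered 11% of the way to its product bond order. And the three bonds in between? Here you find N7-C6 with a bond order of 1.22, C1-N5 with a bond order of 2.29 and C6-N2 with a bond order of 1.61. Where does that place the saddle point? The saddle point is early, and the path runs in one stage.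

Does charge shift on the two atoms being joined? At the carbon end, set 0.10 e on C1 at the reactant end of the path beside 0.16 e on C1 at the transition state. At the nitrogen end, set -0.36 e on N2 at the reactant end of the path beside -0.35 e on N2 at the transition state.

Now, how high is the climb? For the energies, what follows is electronic energy at ωB97X-D/def2-SVP on geometries from B3LYP-D3(BJ)/def2-SVP in the gas phase wherever nothing else is named, with each barrier counted from the reactant at its lowest located minimum. The calculation gives a 5.4 kcal/mol barrier in electronic energy above the reactant at its lowest located minimum at ωB97X-D/def2-SVP//B3LYP-D3(BJ)/def2-SVP in the gas phase. What does a surrounding continuum do? Going from the gas phase to a conductor-like polarizable continuum model of acetonitrile at B3LYP-D3(BJ)/def2-SVP, in electronic energy, moves the barrier, counted from the reactant at its lowest located minimum, by 0.9 kcal/mol, which counts as about the same. And where does the step end? It ends at a reaction energy in electronic energy between the separate, relaxed molecules of the two sides at ωB97X-D/def2-SVP//B3LYP-D3(BJ)/def2-SVP in the gas phase that comes to -56.7 kcal/mol.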